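`CC[C:9](=[O:7])/[CH:8]=[C:5](/C)[O:4][C:2](=O)c1c(F)c(F)c(F)c(F)c1F`

Start with what sits where. C5 carries a methyl group and the oxygen O4, and O4 is bonded to C2, the carbonyl carbon of a pentafluorobenzoyl group. C8 bears one hydrogen and links C5 to C9. C9 carries an ethyl group and the ketone oxygen O7. What moves? Here is the step as drawn: `CC[C:9](=[O:7])/[CH:8]=[C:5](/C)[O:4][C:2](=O)c1c(F)c(F)c(F)c(F)c1F>>CC/[C:9]([O:7][C:2](=O)c1c(F)c(F)c(F)c(F)c1F)=[CH:8]/[C:5](C)=[O:4]`.

The step drawn here, read from left to right, is a 1,5-shift of an acyl group between the two oxygens of an enol ester of a 1,3-dicarbonyl compound.

You can read the changes off the drawing: O7-C2 forms and O4-C2 breaks. C5-O4 rises to a double bond, and so does C9-C8, while O7-C9 drops to a single bond and C8-C5 drops to a single bond.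

How high should this climb be? The forecaster reasoned that the pentafluorophenyl ring would make C2 more electrophilic and would steady the negative charge building on O4. The forecaster thought that O7 would stay nucleophilic enough. It pictured O7 attacking C2 through a cyclic arrangement of favourable geometry. The forecaster judged that the barrier should fall below that of an ordinary alkyl or aryl ester.

What of the two ends? The forecaster reasoned that reactant and product would be close to mirror images. It expected the exchange of methyl and ethyl on the enol carbon to be a wash, and it expected the step to be nearly thermoneutral and very slightly downhill.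

What follows is electronic energy at ωB97M-V/def2-TZVP on geometries from B3LYP-D3(BJ)/def2-SVP in the gas phase wherever nothing else is named, with each barrier counted from the reactant at its lowest located minimum.

How high is the saddle point? The calculation places it at a barrier of 13.8 kcal/mol in electronic energy above the reactant at its lowest located minimum at ωB97M-V/def2-TZVP//B3LYP-D3(BJ)/def2-SVP in the gas phase. On that height, the blind forecast of 23.0 kcal/mol for the barrier in electronic energy above the reactant at its lowest located minimum at ωB97M-V/def2-TZVP//B3LYP-D3(BJ)/def2-SVP in the gas phase was 9.2 kcal/mol too high.

Now walk along the kinds of energy. First comes a barrier of 13.3 kcal/mol in electronic energy with zero-point energy above the reactant at its lowest located minimum at ωB97M-V/def2-TZVP//B3LYP-D3(BJ)/def2-SVP in the gas phase. Go on to enthalpy and you meet a barrier of 12.9 kcal/mol in enthalpy above the reactant at its lowest located minimum at ωB97M-V/def2-TZVP//B3LYP-D3(BJ)/def2-SVP in the gas phase. What about free energy? There the calculation has a barrier of 13.8 kcal/mol in free energy (harmonic, 1 atm) above the reactant at its lowest located minimum at ωB97M-V/def2-TZVP//B3LYP-D3(BJ)/def2-SVP in the gas phase. And once the low modes get their own treatment? You arrive at a barrier of 13.8 kcal/mol in free energy (low modes after Grimme, 1 atm) above the reactant at its lowest located minimum at ωB97M-V/def2-TZVP//B3LYP-D3(BJ)/def2-SVP in the gas phase.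

The standard state of a free energy for dissolved species is the reference concentration at which each species is counted, a mole in each litre. Move to that reference and you read a barrier of 13.8 kcal/mol in free energy (harmonic, 1 M) above the reactant at its lowest located minimum at ωB97M-V/def2-TZVP//B3LYP-D3(BJ)/def2-SVP in the gas phase. The low modes handled the same way leave a barrier of 13.8 kcal/mol in free energy (low modes after Grimme, 1 M) above the reactant at its lowest located minimum at ωB97M-V/def2-TZVP//B3LYP-D3(BJ)/def2-SVP in the gas phase.

From where is all this counted? So far every count began at the reactant at its lowest located minimum. The minimum at the reactant end of the path is a starting point of its own. Take that one and you find a barrier of 13.8 kcal/mol in electronic energy above the minimum at the reactant end of the path at ωB97M-V/def2-TZVP//B3LYP-D3(BJ)/def2-SVP in the gas phase.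

Where does the step lead? The path ends at a reaction energy of 0.4 kcal/mol in electronic energy between the minima at the two ends of the path at ωB97M-V/def2-TZVP//B3LYP-D3(BJ)/def2-SVP in the gas phase. The step also has a reaction energy of 0.4 kcal/mol in electronic energy between the separate, relaxed molecules of the two sides at ωB97M-V/def2-TZVP//B3LYP-D3(BJ)/def2-SVP in the gas phase. It carries a reaction energy of 0.6 kcal/mol in electronic energy between the minima at the two ends of the path at B3LYP-D3(BJ)/def2-SVP in the gas phase. The blind forecast of -0.5 kcal/mol for the reaction energy in electronic energy between the separate, relaxed molecules of the two sides at ωB97M-V/def2-TZVP//B3LYP-D3(BJ)/def2-SVP in the gas phase was 0.9 kcal/mol too low, which counts as a hit.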